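`N[C:5](N)=[NH:2].C[C:3](C)=[CH2:9]`

How far does the barrier of a step like guanidine adding to isobutene shift between two calculations, and what should I allow for on the next one?

Start with the groups at the reacting atoms: C5 carries two amino groups and is double-bonded to N2, which bears one hydrogen, while C3 carries two methyl groups and is double-bonded to C9, a methylene end: `N[C:5](N)=[NH:2].C[C:3](C)=[CH2:9]>>C[C:3]1(C)[NH:2][C:5](N)(N)[CH2:9]1`. This step is classed by the bonds that change in it: a carbon-carbon bond forms, a carbon-nitrogen bond forms, a carbon-carbon double bond becomes a single bond and a carbon-nitrogen double bond becomes a single bond; the other members are steps that start from two molecules, taken from a public data set and computed anew, that share this pattern. The sorting looks at the changing bonds and at which of them share an atom, at nothing beyond in the molecules; the members hold up to 10 non-hydrogen atoms.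

The left-hand molecule is guanidine, whose one carbon, C5, is joined to three nitrogens. The right-hand molecule is isobutene, with C9 as its unsubstituted end. Two bonds form in this step. C9-C5 is a new bond, joining the methylene end of the alkene to the guanidine carbon. C3-N2 is a new bond, joining the methyl-bearing carbon to the nitrogen with the hydrogen. C3-C9 drops to a single bond, and C5-N2 drops to a single bond. At the saddle point the reacting atoms C3, C9, C5 and N2 form a ring of four atoms. The product holds a new ring of four atoms with one nitrogen in it. N2 now bears C3, C5 and one hydrogen, C9 is a ring methylene between C3 and C5, and C3 and C5 each bear four single bonds.

On geometries from B3LYP-D3(BJ)/def2-SVP throughout: electronic energies in the gas phase, with barriers from the separated molecules. From M06-2X/def2-TZVP to ωB97M-V/def2-TZVP this step's barrier goes from 55.8 kcal/mol to 53.5 kcal/mol: by -2.3 kcal/mol. Among the 85 steps of its class computed alike the median move is -1.0 kcal/mol; between -2.0 kcal/mol and -0.4 kcal/mol lie eight of ten: this step lies under the lower end of that span. What to allow for on a next step of this class computed alike: 1.0 kcal/mol around the barrier at M06-2X/def2-TZVP with the class's median added, as in eight of ten or more of these steps. With nothing added this step's barriers at M06-2X/def2-TZVP and at ωB97M-V/def2-TZVP lie 2.3 kcal/mol apart; the sum with the median, 54.8 kcal/mol, is 1.3 kcal/mol off, outside the allowance. The 85 steps counted include this step.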